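`CC(=O)/[CH:6]=[N+:1](/C)[O-:5].O=[N+]([O-])[CH:9]=[CH2:3]>>CC(=O)[C@@H:6]1[N:1](C)[O:5][C@H:9]([N+](=O)[O-])[CH2:3]1`

`CC(=O)/[CH:6]=[N+:1](/C)[O-:5].N#CC[CH:9]=[CH2:3]>>CC(=O)[C@@H:6]1[N:1](C)[O:5][C@H:9](CC#N)[CH2:3]1`

Read from left to right, both reactions drawn here are of one class: each is a 1,3-dipolar cycloaddition of a nitrone to an alkene.

Both members start from the same nitrone: C6 carries an acetyl group and one hydrogen, a double bond joins C6 to N1, N1 carries a methyl group and a positive charge, and O5 on N1 carries the negative charge. Both alkenes have a methylene end at C3, joined by a double bond to C9, which holds one hydrogen and one substituent. In both reactions two bonds form: C6-C3 and O5-C9. C6-N1 drops to a single bond, C3-C9 drops to a single bond, and no bond breaks as drawn. The one change is the substituent on C9. The nitro member has a nitro group there, attached through its nitrogen. The cyanomethyl member has a cyanomethyl group there: a methylene carbon bonded to C9 and carrying the cyano group. C9 is an atom that takes a new bond, and the varied group stands directly on it. Each product is a neutral five-membered ring of O5, N1, C6, C3 and C9, with the acetyl group on C6, the methyl group on N1 and the varied group on C9, next to the ring oxygen.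

No lower barrier is named where the two lie within 1.0 kcal/mol; no structure is optimised anew in the solvent model: the geometries are the gas-phase ones; electronic energy and the level B3LYP-D3(BJ)/def2-SVP apply to every barrier here; the zero of both barriers is the separated molecules.

The nitro member comes to a barrier of 4.0 kcal/mol in the gas phase, the cyanomethyl member to one of 8.1 kcal/mol, a gap of 4.1 kcal/mol with the nitro member as the lower.

The barriers in a conductor-like polarizable continuum model of toluene are 4.8 kcal/mol for the nitro member and 9.2 kcal/mol for the cyanomethyl member: the two lie 4.4 kcal/mol apart, and the nitro member has the lower barrier.

From the gas phase to the conductor-like model of toluene the nitro member's barrier moves by +0.8 kcal/mol and the cyanomethyl member's by +1.1 kcal/mol; the gap between the two, counted as the cyanomethyl member's barrier less the nitro member's, changes from +4.1 kcal/mol to +4.4 kcal/mol, by 0.3 kcal/mol.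

For the 348 pairs counted in this class, which 443 reactions make up, a single barrier moves by a median of 1.7 kcal/mol, the gap of a pair by a median of 0.3 kcal/mol, signs left aside; eight of ten gaps stay within 0.5 kcal/mol; 252 of the pairs have a gap that is called in the gas phase: in the conductor-like model of toluene the order is kept in 236 of these, turned round in none and too close to call in 16; this pair is among those counted.

As for a further pair of this class, the gap in the conductor-like model of toluene is usually found within 0.5 kcal/mol of the gap in the gas phase; against a gap's 0.3 kcal/mol, a barrier's own median move is 1.7 kcal/mol: twice as much or more; none of these numbers says how accurate the continuum model is.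

For this pair the gap's move is 0.3 kcal/mol: within the 0.5 kcal/mol that covers eight cases of ten; and the order stands: the lower barrier is the nitro member's in the gas phase and in the conductor-like model of toluene.

How often such an estimate holds was counted on some computed cases of the class; for further cases it may hold less often.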